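The forecaster could see the drawn structures, the list of bonds that change, the level and the medium; no length, bond order or energy from the calculation was available to it. The reactant `C[C@H:5]1[NH:2][C:7](=O)[CH2:3]1` is a ring of four atoms. N2 is bonded to C5 and to the carbonyl carbon C7. The methylene carbon C3 closes the ring between C7 and C5, and C5 carries the methyl group. The products are `C[CH:5]=[CH2:3]` and `O=[C:7]=[NH:2]`. To reach them, C3-C7 breaks and C5-N2 breaks. In the drawn products C5-C3 rises to a double bond, and N2-C7 rises to a double bond as well. The whole change reads `C[C@H:5]1[NH:2][C:7](=O)[CH2:3]1>>C[CH:5]=[CH2:3].O=[C:7]=[NH:2]`. All four reacting atoms belong to the ring that comes apart, and nothing outside it takes part in the drawn change.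

From these structures the forecaster reasoned that a symmetric four-centre fragmentation would be forbidden by orbital symmetry. It reasoned that the two breaking bonds should therefore stand at unequal stages at the saddle point. The forecaster argued that heterolysis of the bond between C5 and N2 would place positive charge on C5, where the methyl group could stabilise it. It thought that the negative charge left on N2 would be spread into the neighbouring carbonyl group. Cleavage starting at the other bond was expected to leave C3 without any such help from a substituent. The forecaster concluded that the carbon-nitrogen bond should be the more stretched of the two, and that the carbon-carbon bond should be stretched to a smaller degree. Both bonds were expected to be only partly broken, with fragments that would not yet be planar, so the forecaster judged that the saddle point should lie midway along the path. For the energy, the forecaster reasoned that a charge-separated geometry would have to be passed with no solvent to help. It thought that the opening of the small ring and the new cumulated double bond of the nitrogen fragment should reduce the cost relative to a ring made of carbon alone.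

The geometry comes next, bond by bond. The optimised reactant has C3-C7 measuring 1.55 Å at the reactant end of the path, and the saddle point has C3-C7 measuring 1.85 Å at the transition state. On this distance, the forecast of 1.92 Å for C3-C7 is 0.07 Å longer than the calculated value and counts as a hit. The second ring bond starts with C5-N2 measuring 1.47 Å at the reactant end of the path and reaches the saddle point with C5-N2 measuring 2.28 Å at the transition state. The forecast of 2.20 Å for C5-N2 is 0.08 Å shorter than the calculated value and counts as a hit. The stationary point is characterised by a single imaginary frequency of 605i cm-1, and the path has a single stage. The motion along this mode can be divided between the two stretches: of the stretching of the two breaking bonds in the imaginary mode, C3-C7 makes up 73%.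

How far has each bond come in electronic terms? For this question, by bond order is meant the Wiberg bond order in the IAO basis, by charge the IAO charge, at B3LYP-D3(BJ)/def2-SVP. The calculation finds C3-C7 with a bond order of 0.50 at the transition state and C5-N2 with a bond order of 0.19. The other two ring bonds appear as C5-C3 with a bond order of 1.37 and N2-C7 with a bond order of 1.59. Expressed as progress, C3-C7 has made 47% of its change in bond order, whereas C5-N2 has made 81% of its change in bond order. Averaging is the step that locates the saddle point on the path: on average the two breaking bonds stand at 64% of their change in bond order. As to the place of the transition state, the blind forecast that the transition state would be central does not hold: the saddle point is late.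

The energy remains. For everything that concerns it, the level is ωB97M-V/def2-TZVP//B3LYP-D3(BJ)/def2-SVP in the gas phase and the energies are given in electronic energy, unless something else is named; a barrier is counted from the minimum at the reactant end of the path. The two ends of the path are separated by a 12.4 kcal/mol reaction energy in electronic energy between the minima at the two ends of the path at ωB97M-V/def2-TZVP//B3LYP-D3(BJ)/def2-SVP in the gas phase. The climb from the lactam to the four-membered saddle point is a barrier in electronic energy above the minimum at the reactant end of the path at ωB97M-V/def2-TZVP//B3LYP-D3(BJ)/def2-SVP in the gas phase that comes to 52.1 kcal/mol. Set against that number, the blind forecast of 62.0 kcal/mol for the barrier in electronic energy above the minimum at the reactant end of the path at ωB97M-V/def2-TZVP//B3LYP-D3(BJ)/def2-SVP in the gas phase lies 9.9 kcal/mol over the calculated value.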